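`O=[C:8]=[CH:2]Cl.Fc1ccc([CH:4]=[O:9])cc1`

Two bonds have to be made here: C2-C4 forms between the chlorine-bearing carbon of chloroketene and the aldehyde carbon of para-fluorobenzaldehyde, and C8-O9 forms between the middle carbon of chloroketene and the aldehyde oxygen. Two drawn double bonds go with them: C2-C8 drops to a single bond, and C4-O9 drops to a single bond. No bond breaks outright, and nothing leaves either molecule. The whole change, labels on: `O=[C:8]=[CH:2]Cl.Fc1ccc([CH:4]=[O:9])cc1>>O=[C:8]1[C@@H:2](Cl)[C@@H:4](c2ccc(F)cc2)[O:9]1`.

Now the partners, atom by atom. Chloroketene, `O=[C:8]=[CH:2]Cl`, is a short chain: an unlabelled oxygen is double-bonded to C8, C8 is double-bonded to C2, and C2 carries one hydrogen and one chlorine. So C8 has no substituent beyond that oxygen, and the chlorine stands directly on a reacting atom. The other molecule, `Fc1ccc([CH:4]=[O:9])cc1`, has C4 double-bonded to O9. C4 carries one hydrogen and a benzene ring, and the ring has fluorine at the para position. So the aryl group stands directly on a reacting atom too, with the fluorine out on the ring, and O9 has no substituent at all.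

The product, `O=[C:8]1[O:9][C@H:4](c2ccc(F)cc2)[C@@H:2]1Cl`, is a cyclic ester with a four-membered ring. Note for later: the ring runs C8, C2, C4, O9. C8 keeps the unlabelled oxygen as its carbonyl oxygen, and O9 is the ring oxygen of the ester. Chlorine and hydrogen stay on C2; the para-fluorophenyl group and hydrogen stay on C4. That puts the chlorine and the aryl group on neighbouring ring carbons. Both C2 and C4 are drawn as stereocentres.

40 reactions that we have computed ourselves make up a card of this reaction's class: each, as drawn, a [2+2] cycloaddition of a ketene with a carbonyl compound to a beta-lactone, each with a path that joins its two ends; all of them pair a monosubstituted ketene with an aromatic aldehyde. Energies are electronic energies at ωB97M-V/def2-TZVP//B3LYP-D3(BJ)/def2-SVP in the gas phase; a barrier counts from the separated molecules. On the card the middle eight tenths of the barriers run from 12.4 kcal/mol to 24.0 kcal/mol, around a median of 19.0 kcal/mol. The card's test on itself: each member is left out in turn and given the median of the others; the mean absolute error is 3.7 kcal/mol, and 30% of the estimates lie within two kcal/mol. Left out in its turn, this reaction is given 19.1 kcal/mol. Computed for this reaction itself, the barrier is 18.5 kcal/mol. Among the card's barriers this one lies inside the span that holds eight of ten. The estimate missed by 0.6 kcal/mol, too high; that is smaller than the card's mean error of 3.7 kcal/mol. At the saddle point, for C2-C4 the card's middle eight tenths run from 2.45 Å to 2.60 Å, the card's estimate is 2.55 Å, the calculated length 2.50 Å; for C8-O9 the card's middle eight tenths run from 1.62 Å to 1.78 Å, the card's estimate is 1.70 Å, the calculated length 1.68 Å. Judged by how far the bond changes have come, the transition state is early.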